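`C/N=C1\[O:3][C@H:4]2C[C@@H:1]12`

Which bonds have to be made and broken among C1, C4 and H4 in this reaction: `C/N=C1\[O:3][C@H:4]2C[C@@H:1]12>>C/N=C1\[O+:3]=[C-:4]C[CH2:1]1`? Sorted by what happens to the bonds, this step stands with steps that start from one molecule, from two public data sets, recomputed at one level, in which likewise a carbon-hydrogen bond forms, a carbon-carbon bond breaks, a carbon-hydrogen bond breaks and a carbon-oxygen single bond becomes a double bond. In the steps of one class the same bonds change and the same ones share an atom; the members have at most 10 non-hydrogen atoms.

Start with the reactant. You have a bicyclic skeleton of five ring atoms: O3, C4, a methylene carbon, C1 and an imine carbon. The imine carbon carries a double bond to a nitrogen with a methyl group on it, and it is joined to both O3 and C1. C4 and C1 are bonded to each other, and two rings share that bond: a three-membered ring of C4, the methylene carbon and C1, and a four-membered ring of C4, O3, the imine carbon and C1. What sits at the reacting atoms? C4 carries H4 and is bonded to O3, the methylene carbon and C1. C1 carries one hydrogen of its own and is bonded to the imine carbon, the methylene carbon and C4. Which changes does the arrow ask for? C4-C1 breaks, C4-H4 breaks, C1-H4 forms, and O3-C4 rises to a double bond. The product has one five-membered ring. C1 is now a methylene carbon bearing the former H4, O3 bears a formal positive charge, and C4, doubly bonded to O3, bears a formal negative charge.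

B3LYP-D3(BJ)/def2-SVP for energies, geometries and harmonic frequencies alike, an ideal gas at 298.15 K and 1 atm; in this class one molecule passes through the saddle point, and barriers count from the minimum at the reactant end of the path. A free energy of activation holds more than the electronic barrier: the changes in zero-point energy and thermal enthalpy, and the entropy change times minus the temperature. This step's barrier is 56.2 kcal/mol in electronic energy and 53.1 kcal/mol in free energy: a correction of -3.1 kcal/mol. 199 of this class's steps give a median correction of -4.2 kcal/mol; their middle four fifths span -6.1 kcal/mol to -3.2 kcal/mol; the step told here lies over that range. To estimate a further step of this class, take 4.2 kcal/mol off its electronic barrier and expect to be within 1.9 kcal/mol, as for at least four in five counted steps. Tried on this step: 56.2 kcal/mol with 4.2 kcal/mol taken off comes to 52.0 kcal/mol; the calculation gives 53.1 kcal/mol: 1.1 kcal/mol off, inside the margin; the margin is the greater distance from the median to an end of the range, so a step past the end nearer the median may still fall inside it.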